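Which bonds change in the step `C=C(/[C:9](N)=[CH:6]\O)[NH:8]C>>C=C1[C-:9](N)[C@H:6](O)[N@@H+:8]1C`, and what does its barrier come to at two levels of theory, set beside the other steps of its class? A carbon-nitrogen bond forms and a carbon-carbon double bond becomes a single bond: this pattern the step shares with the other members of its class, steps that start from one molecule, all from a public data set, all recomputed alike. For the class it counts which bonds change and which of them share an atom, nothing else in the molecule; no member has more than 10 non-hydrogen atoms. In the reactant `C=C([NH:8]C)/[C:9](N)=[CH:6]\O`, C6 bears a hydroxyl group and one hydrogen, and C9 bears an amino group; a double bond joins these two carbons. N8 carries a methyl group and one hydrogen. C9 and N8 both stand on the same unlabelled central carbon, which also carries a terminal methylene group through a second carbon-carbon double bond. The reactant is an open chain with no formal charge, and along that chain N8 lies two bonds from C9 and three bonds from C6. In the step, N8-C6 forms and C9-C6 drops to a single bond. The new bond closes a four-membered ring of N8, C6, C9 and the central carbon in the product `C=C1[C-:9](N)[C@H:6](O)[N@@H+:8]1C`. N8 now has four single bonds and a formal positive charge, C9 has a formal negative charge, and C6 has four single bonds, one of them to N8. The two charged atoms are linked through C6 on one side and the central carbon on the other. The geometries come from B3LYP-D3(BJ)/def2-SVP; the barriers, electronic energies in the gas phase, count from the minimum at the reactant end of the path. At B3LYP/def2-SVP this step's barrier is 64.5 kcal/mol, at B3LYP-D3(BJ)/def2-SVP 64.6 kcal/mol: a move by +0.1 kcal/mol. Eight of ten of the 96 steps of its class computed alike show a move between -1.3 kcal/mol and +0.4 kcal/mol, with a median of -0.4 kcal/mol: this step lies inside that span. In the median the class hardly moves, by -0.4 kcal/mol: what matters is the allowance; take the barrier at B3LYP/def2-SVP of a next step computed alike and add the median of its class; the barrier at B3LYP-D3(BJ)/def2-SVP should lie within 0.9 kcal/mol of that: it held in eight of ten or more of these steps. If nothing is added, this step's barrier at B3LYP/def2-SVP is 0.1 kcal/mol off the one at B3LYP-D3(BJ)/def2-SVP; the sum with the median, 64.1 kcal/mol, is 0.5 kcal/mol off, within the allowance; on this step the median added makes the miss larger, not smaller. This step is itself among the 96 steps counted.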